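We begin with what the forecaster could see, the structures and the bonds that change, and with what it could not see, any number of the calculation. On the board we write `CO[c:4]1[cH:1][cH:5]o[cH:3]1.C/[N:6]=[CH:9]/c1ccncc1>>CO[C:4]1=[CH:1][C@@H:5]2O[C@H:3]1[N:6](C)[C@H:9]2c1ccncc1`. As drawn, from left to right, this step is a hetero-Diels-Alder reaction of a diene with a heterodienophile. Here partner A is `CO[c:4]1[cH:1][cH:5]o[cH:3]1`, which bears C1, C3, C4 and C5, and partner B is `C/[N:6]=[CH:9]/c1ccncc1`, which bears N6 and C9.

Let us read the drawing slowly. The five-membered ring of partner A holds one oxygen, flanked by C3 and C5, and the methoxy group stands on C4. In partner B the methyl group stands on N6 and the pyridyl ring on C9. Two bonds form, C5-C9 and C3-N6, and the ring oxygen ends up as a one-atom bridge. C1-C4 rises to a double bond, while C5-C1, C4-C3 and C9-N6 each drops to a single bond.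

What would somebody make of that with no computer at hand? The forecaster reasoned that partner A would have to give up the stabilisation of its ring. It judged that partner B would be a poor two-atom partner. The forecaster concluded that those two costs would govern the barrier, and it committed itself to a figure for that climb. For the lengths, the forecaster argued that the pyridyl ring would pull density from C9 and make it the electrophilic end. It expected the ring oxygen and the methoxy group to push density toward C3 and C5. The forecaster pictured the nitrogen end as approaching reluctantly. It expected C5-C9 to be the shorter contact at the transition state, and it expected C3-N6 to stay noticeably longer. The forecaster also committed itself to a central transition state.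

Now we turn to the calculation. The reacting atoms form a ring of six atoms at the transition state, on the exo path. That saddle point carries a single imaginary frequency of 538i cm-1. Along the path the bonds change in one stage.

How long are the two contacts? The optimised structure has a C5-C9 distance of 2.17 Å at the transition state. The forecast of 2.15 Å for C5-C9 turned out 0.02 Å too short, which counts as a hit. Across the ring, the same structure has a C3-N6 distance of 1.90 Å. The forecast of 2.45 Å for C3-N6 turned out 0.55 Å too long. For comparison, we write beside them a C5-C9 distance of 1.58 Å at the product end of the path and a C3-N6 distance of 1.48 Å.

Lengths alone leave us wanting the electrons, so we add a second column to the board. Throughout, charges are IAO charges and bond orders are Wiberg bond orders in the IAO basis, at B3LYP-D3(BJ)/def2-SVP. The bond order of C5-C9 at the transition state, 0.41, is smaller than that of C3-N6, 0.51. Around the old ring we note C1-C4 with a bond order of 1.47 at the transition state, C5-C1 with a bond order of 1.29 and C4-C3 with a bond order of 1.16. In partner B we note C9-N6 with a bond order of 1.37. How far along the path does that put us? C5-C9 has covered 44% of the way to its product bond order, and C3-N6 has covered 53% of the way to its product bond order. The two forming bonds have made 49% of their change in bond order on average. The blind forecast that the transition state would be central holds: the transition state is central.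

Which way does charge travel between the two molecules? Partner A has given up 0.20 e of charge at the transition state, and partner B has taken up 0.20 e of charge at the transition state.

Now for the energies. What follows is electronic energy at ωB97M-V/def2-TZVP on geometries from B3LYP-D3(BJ)/def2-SVP in the gas phase, with each barrier counted from the separated molecules, wherever nothing else is named. We start with the step as a whole, where the calculation arrives at a reaction energy that comes to -8.2 kcal/mol in electronic energy between the separate, relaxed molecules of the two sides at ωB97M-V/def2-TZVP//B3LYP-D3(BJ)/def2-SVP in the gas phase. On the orbital side of the board, the gap from the HOMO of partner B to the LUMO of partner A at B3LYP-D3(BJ)/def2-SVP, 7.3 eV, is larger than the gap from the HOMO of partner A to the LUMO of partner B at B3LYP-D3(BJ)/def2-SVP, 3.9 eV.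

What does it cost to bring the two molecules into shape? The electronic distortion energy of partner A at B3LYP-D3(BJ)/def2-SVP in the gas phase, 25.8 kcal/mol, is larger than that of partner B, 15.1 kcal/mol. Against that we set an electronic interaction energy of -19.7 kcal/mol between the two distorted partners at the transition state at B3LYP-D3(BJ)/def2-SVP in the gas phase. The 25.8 kcal/mol of electronic energy to distort partner A, the 15.1 kcal/mol of electronic energy to distort partner B and the electronic interaction energy of -19.7 kcal/mol between them add up to the barrier of 21.2 kcal/mol in electronic energy above the separated molecules at B3LYP-D3(BJ)/def2-SVP in the gas phase.

One number remains on our list, the climb itself, and the calculation brings it to a barrier of 24.5 kcal/mol in electronic energy above the separated molecules at ωB97M-V/def2-TZVP//B3LYP-D3(BJ)/def2-SVP in the gas phase. The blind forecast of 27.0 kcal/mol for the barrier in electronic energy above the separated molecules at ωB97M-V/def2-TZVP//B3LYP-D3(BJ)/def2-SVP in the gas phase turned out 2.5 kcal/mol too high.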